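Study note on the groups at the reacting atoms, as drawn in `COC(=O)[C:7]1=[C:5](c2ccc(Cl)cc2)[C@@H:2]2O[C@H:1]1[CH:9]=[CH:3]2>>COC(=O)[c:7]1[c:5](-c2ccc(Cl)cc2)[cH:2]o[cH:1]1.[CH:3]#[CH:9]`: C7 carries the methyl ester group, C5 carries the para-chlorophenyl group, C1 and C2 each carry one hydrogen and share the bridging oxygen, and C3 and C9 each carry one hydrogen and no other group.

As drawn, from left to right, this step is a retro-Diels-Alder loss of an alkyne from a 7-oxanorbornadiene to a furan.

The reactant is one bicycle with C1 and C2 as its bridgeheads. Three bridges join them: the lone oxygen, the substituted pair C7 and C5, and the bare pair C9 and C3. Both pairs are double-bonded as drawn. C1 has four neighbours: hydrogen, oxygen, C7 and C9. C2 has four as well: hydrogen, oxygen, C5 and C3. The two substituents therefore stand on adjacent carbons of one bridge, with the ester carbon C7 bonded to C1 and the aryl carbon C5 bonded to C2.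

Two bonds break: C2-C3 and C1-C9. These are the only links between the bare bridge and the rest of the bicycle, so that bridge leaves as a separate molecule. No bond forms between atoms that were apart; the other four changes are changes of order. C2-C5 rises to a double bond, C7-C1 rises to a double bond, C5-C7 drops to a single bond, and C9-C3 rises to a triple bond.

What is new in the furan is the aromaticity of the five-membered ring made of the old oxygen bridge and four carbons. C1 and C2 now each bear one hydrogen, the oxygen and a double bond. The departing acetylene keeps one hydrogen on each of C3 and C9.

Barriers from the reactant at its lowest located minimum, in electronic energy, in the gas phase, on geometries optimised at B3LYP-D3(BJ)/def2-SVP.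

From B3LYP/def2-SVP to B3LYP-D3(BJ)/def2-SVP this step's barrier goes from 40.7 kcal/mol to 40.3 kcal/mol: by -0.4 kcal/mol.

The class's own record, 153 steps computed alike: a median move of -0.1 kcal/mol, eight of ten from -0.5 kcal/mol to +0.7 kcal/mol: this step lies inside that span.

The class's median move, -0.1 kcal/mol, is small: what counts on a next step of this class computed alike is the allowance: the barrier at B3LYP/def2-SVP with the median added came within 0.8 kcal/mol of the barrier at B3LYP-D3(BJ)/def2-SVP in eight of ten or more of these steps.

Held against this step: the sum, 40.6 kcal/mol, lies 0.3 kcal/mol from the barrier at B3LYP-D3(BJ)/def2-SVP, 40.3 kcal/mol: inside the allowance.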